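Start with the drawing and read off the groups on its reacting atoms: `CC(C)(C)[C:6]1=[CH:7][C@H:5]2O[C@@H:3]1[CH:4]=[CH:9]2>>CC(C)(C)[C:6]#[CH:7].o1[cH:5][cH:9][cH:4][cH:3]1`. The step drawn here, read from left to right, is a retro-Diels-Alder loss of an alkyne from a 7-oxanorbornadiene to a furan. What sits on C6? A tert-butyl group, the one substituent on the whole bicycle. Its neighbour C7 carries a single hydrogen, and a double bond joins the two. Next to them stand C3 and C5, the two bridgehead carbons, each with one hydrogen and each bonded to the bridging oxygen. C3 is the bridgehead attached to the substituted carbon C6, and C5 is the one attached to C7.

What lies on the other side of the bicycle? There C4 and C9 share another double bond, and each carries one hydrogen. C4 is attached to C3, and C9 is attached to C5. Count the rings of the reactant and you find a six-membered carbon ring of C3, C4, C9, C5, C7 and C6, spanned by the oxygen, which closes two five-membered rings.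

Which bonds have to go? Two carbon-carbon single bonds break: C5-C7 and C3-C6. These are the two links between the bridgeheads and the substituted alkene unit. No bond forms between separate atoms, and every other change is one of order.

What becomes of C6 and C7? C6-C7 rises to a triple bond, and the pair becomes a terminal alkyne with the tert-butyl group on C6 and a hydrogen on C7. And the other fragment? Its five-membered ring holds the oxygen, C3, C4, C9 and C5, and it is the furan: C5-C9 and C4-C3 each rise to a double bond, and C9-C4 drops to a single bond.

In this class one molecule passes through the saddle point; level, geometries and harmonic frequencies: B3LYP-D3(BJ)/def2-SVP, gas phase; both barriers count from the reactant at its lowest located minimum. Added here is the change in zero-point energy, the energy that a molecule's vibrations keep even at absolute zero. In electronic energy 36.0 kcal/mol, with zero-point energy 33.3 kcal/mol: this reaction's correction comes to -2.7 kcal/mol. Over 196 counted reactions of the class: a median of -2.9 kcal/mol, -3.4 kcal/mol to -2.3 kcal/mol for four in five. What to try on a further reaction of the class: take off 2.9 kcal/mol, allow a margin of 0.6 kcal/mol; at least four cases in five stayed inside that. For this reaction the median correction gives 33.1 kcal/mol, the computed barrier 33.3 kcal/mol: a gap of 0.2 kcal/mol, inside the margin.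

How often such an estimate holds was counted on some computed cases of the class; for further cases it may hold less often.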